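`C/C(F)=C(/[NH+:1]1CCC1)[O-:8].[OH2:6]`

How many stages does it take to carry a proton from N1 to O8 across a single relay molecule? We draw the step on the board: `C/C(F)=C(/[NH+:1]1CCC1)[O-:8].[OH2:6]>>C/C(F)=C(/[N:1]1CCC1)[OH:8].[OH2:6]`. The step drawn here, read from left to right, is a proton transfer step of an addition of a nitrogen nucleophile to a heterocumulene (the proton moves in the zwitterion over one relay molecule). Partner A is `C/C(F)=C(\[O-:8])[NH+:1]1CCC1`, which bears N1, O8 and H1, and partner B is `[OH2:6]`, which bears H6 and O6.

Let us read the drawing slowly. The ring in partner A has four atoms. The ring nitrogen, N1, carries the formal positive charge and holds H1. O8 carries the formal negative charge and sits on the carbon next to the ring nitrogen, and that carbon is double-bonded to a carbon bearing fluorine and a methyl group. In partner B, O6 holds H6 and a second hydrogen. Two bonds form, H1-O6 and O8-H6, and two break, H1-N1 and O6-H6. O6 has to take H1 and hand H6 to O8.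

That leaves us with plain questions. What do these four bonds look like at the saddle point? Does O6 take H1 as N1 releases it? Which partner gives up charge?

The optimised saddle point has a single imaginary frequency of 477i cm-1 and lengths of 1.42 Å for H1-O6 and 1.10 Å for O8-H6 and 1.14 Å for H1-N1 and 1.36 Å for O6-H6 at the transition state. The two breaking bonds begin from H1-N1 at 1.04 Å at the reactant end of the path and O6-H6 at 1.00 Å. We need one further measure. By bond order is meant the Wiberg bond order in the IAO basis, by charge the IAO charge, at B3LYP-D3(BJ)/ma-def2-SVP (with p functions on hydrogen). How far has each bond come? Take the bonds around H6. O8-H6 has made 66% of its change in bond order at the transition state, and O6-H6 has made 63% of its change in bond order. Around H1, H1-O6 has made 32% of its change in bond order, and H1-N1 has made 30% of its change in bond order. Where between reactant and product does this point lie? On average the four forming and breaking bonds stand at 48% of their change in bond order, and the transition state is central.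

Now the motion of the protons along the path. Along the path H1-O6 and H1-N1 change together. What of the two breaking bonds? Along the path H1-N1 lags behind O6-H6. And the number of stages we asked about at the start? Along the path the bonds change in one stage. As for the charge, partner A has given up 0.19 e of charge at the transition state, and partner B has taken up 0.19 e of charge at the transition state.

How high is the climb to this geometry? Unless something else is named, an energy here is an electronic energy at ωB97X-D/def2-TZVP on geometries from B3LYP-D3(BJ)/ma-def2-SVP (with p functions on hydrogen) in a conductor-like polarizable continuum model of water and a barrier is counted from the separated molecules; the geometries were optimised in that medium too. The climb comes out as a 5.1 kcal/mol barrier in electronic energy above the separated molecules at ωB97X-D/def2-TZVP//B3LYP-D3(BJ)/ma-def2-SVP (with p functions on hydrogen) in a conductor-like polarizable continuum model of water. What does it cost to bend each partner into shape? The electronic distortion energy of partner A at B3LYP-D3(BJ)/ma-def2-SVP (with p functions on hydrogen) in a conductor-like polarizable continuum model of water, 11.8 kcal/mol, is smaller than that of partner B, 43.8 kcal/mol. The 11.8 kcal/mol of electronic energy to distort partner A, the 43.8 kcal/mol of electronic energy to distort partner B and the electronic interaction energy of -53.1 kcal/mol between them add up to the barrier of 2.5 kcal/mol in electronic energy above the separated molecules at B3LYP-D3(BJ)/ma-def2-SVP (with p functions on hydrogen) in a conductor-like polarizable continuum model of water. Where does the step end? The step ends with a -1.8 kcal/mol reaction energy in electronic energy between the separate, relaxed molecules of the two sides at ωB97X-D/def2-TZVP//B3LYP-D3(BJ)/ma-def2-SVP (with p functions on hydrogen) in a conductor-like polarizable continuum model of water.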